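Faced with the drawing `COC(=O)[c:2]1c(=O)o[cH:9][cH:7][cH:1]1.FC(F)(F)[CH:8]=[CH2:5]>>COC(=O)[C@@:2]12C(=O)O[C@@H:9]([CH:7]=[CH:1]1)[CH2:5][C@H:8]2C(F)(F)F`, the forecaster reasoned that the two ends of the reacting ring were very different. As drawn, from left to right, this step is a Diels-Alder reaction of a 2-pyrone with an alkene. Partner A is `COC(=O)[c:2]1[cH:1][cH:7][cH:9]oc1=O`, which bears C1, C2, C7 and C9, and partner B is `[CH2:5]=[CH:8]C(F)(F)F`, which bears C5 and C8. Partner A is a six-membered ring in which C2 carries the ester group and C9 is bonded to the ring oxygen. Partner B has the trifluoromethyl group on C8, and C5 is a methylene end. Two bonds form, C2-C8 and C9-C5. In the drawn product C1-C7 rises to a double bond, while C2-C1, C7-C9 and C8-C5 each drop to a single bond.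

The forecaster reasoned that C9 was the open end of the diene, and mistook it for the electron-rich end, though in this pyrone C9 is the electron-poor one. On that reasoning, its pairing with the bare methylene end C5 should give the shorter and more developed of the two new bonds. The forecaster argued that the ester group and the trifluoromethyl group would press on each other at C2 and C8. It also reasoned that electron density would be reduced at both carbons, so C2-C8 should stay markedly longer. For the energy, the forecaster judged both partners to be electron-poor. It reasoned that the frontier-orbital match would therefore be poor, and that the pyrone would also have to give up some delocalization. The forecaster concluded that both points would push the barrier up. The forecaster judged that one bond should be well developed and the other still long, and that the transition state would be central.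

The calculation takes up these questions one at a time, beginning with the geometry. The optimised saddle point has a C2-C8 distance of 2.34 Å at the transition state. The forecast of 2.45 Å for C2-C8 was 0.11 Å too long, which counts as a hit. At the other end of the ring, the structure has a C9-C5 distance of 2.08 Å. The forecast of 2.15 Å for C9-C5 was 0.07 Å too long, which counts as a hit. For comparison, the product end of the path has a C2-C8 distance of 1.57 Å at the product end of the path and a C9-C5 distance of 1.54 Å.

Distances alone leave open how far the electrons have moved, and here by bond order is meant the Wiberg bond order in the IAO basis, by charge the IAO charge, at B3LYP-D3(BJ)/def2-SVP. The new contacts carry a C2-C8 bond order of 0.32 at the transition state and a C9-C5 bond order of 0.44. Within the ring of partner A, the saddle point has a C1-C7 bond order of 1.50, a C2-C1 bond order of 1.34 and a C7-C9 bond order of 1.31. The alkene of partner B keeps a C8-C5 bond order of 1.46. C2-C8 stands at 34% of its change in bond order, and C9-C5 stands at 45% of its change in bond order. The two forming bonds have made 40% of their change in bond order on average. The calculation assigns a synchronicity of 0.86 at the transition state. Along the path the bonds change in one stage. The blind forecast that the transition state would be central does not hold: the saddle point is early.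

The energies remain, and energies are given in electronic energy at ωB97M-V/def2-TZVP//B3LYP-D3(BJ)/def2-SVP in the gas phase, unless something else is named, and a barrier is counted from the separated molecules. Across the whole step, the calculation has a reaction energy in electronic energy between the separate, relaxed molecules of the two sides at ωB97M-V/def2-TZVP//B3LYP-D3(BJ)/def2-SVP in the gas phase that comes to -32.5 kcal/mol. Reaching the saddle geometry has its price for each molecule. Partner A comes with an electronic distortion energy of partner A of 22.1 kcal/mol at B3LYP-D3(BJ)/def2-SVP in the gas phase. Partner B comes with an electronic distortion energy of partner B of 13.3 kcal/mol at B3LYP-D3(BJ)/def2-SVP in the gas phase. Opposite these stands an electronic interaction energy of -22.0 kcal/mol between the two distorted partners at the transition state at B3LYP-D3(BJ)/def2-SVP in the gas phase. The same geometry level gives a barrier in electronic energy above the separated molecules at B3LYP-D3(BJ)/def2-SVP in the gas phase that comes to 13.5 kcal/mol. Finally comes a barrier in electronic energy above the separated molecules at ωB97M-V/def2-TZVP//B3LYP-D3(BJ)/def2-SVP in the gas phase that comes to 19.0 kcal/mol. The blind forecast of 26.0 kcal/mol for the barrier in electronic energy above the separated molecules at ωB97M-V/def2-TZVP//B3LYP-D3(BJ)/def2-SVP in the gas phase was 7.0 kcal/mol too high.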